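Which bonds have to be made and broken in `[H]/N=[CH:7]/[NH:8][C:4](C)=[C:3](C)C>>[H]/N=[CH:7]/[C:3](C)(C)/[C:4](C)=[N:8]\[H]`? One bond forms, C3-C7, and one breaks, N8-C7. Steps of two public data sets, computed anew, with the same pattern of forming, breaking and order-changing bonds between the same elements make up its class.

What is the reactant, then? It is a formamidine with an alkenyl group on one of its nitrogens. Take C7 to begin with: it bears one hydrogen, a double bond to an unlabelled nitrogen that has a hydrogen of its own, and a single bond to N8. N8 bears one hydrogen and links C7 to C4. What lies on the far side of N8? You find the carbon-carbon double bond C4-C3. C4 bears one methyl group, and C3 bears two methyl groups.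

Now follow the changes. C7 changes partner: you see it bonded to N8 in the reactant and to C3 in the product. Two further bonds change order. N8-C4 rises to a double bond, and C4-C3 drops to a single bond. And the hydrogens? Each one stays on the atom that bears it in the reactant. Where do the reacting atoms stand at the saddle point? There C3, C4, N8 and C7 form a ring of four atoms.

What is new in the product? The new bond C3-C7 gives you a carbon, C3, that bears two methyl groups, C4 and C7. C4 now bears its methyl group and a double bond to N8, and N8 bears its hydrogen, so the product is a diimine with both carbon-nitrogen double bonds on the neighbours of C3.

Geometries from B3LYP-D3(BJ)/def2-SVP; on them electronic energies in the gas phase, barriers from the minimum at the reactant end of the path. Between B3LYP-D3(BJ)/def2-SVP and ωB97M-V/def2-TZVP this step's barrier moves by -2.1 kcal/mol: from 79.8 kcal/mol to 77.7 kcal/mol. The 196 steps of its class computed alike show -0.1 kcal/mol in the median for that change, eight of ten between -1.8 kcal/mol and +1.9 kcal/mol: this step lies under the lower end of that span. The class's median move, -0.1 kcal/mol, is small: what counts on a next step of this class computed alike is the allowance: the barrier at B3LYP-D3(BJ)/def2-SVP with the median added came within 2.0 kcal/mol of the barrier at ωB97M-V/def2-TZVP in eight of ten or more of these steps. For this step the sum is 79.7 kcal/mol and the barrier at ωB97M-V/def2-TZVP 77.7 kcal/mol: 2.0 kcal/mol apart, within the allowance; the allowance is the longer of the span's two sides, so a step beyond the span's nearer end can still lie within the allowance; without the median added the miss is 2.1 kcal/mol; this step is itself among the 196 steps counted.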